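The bonds to be made and broken in `C[N+:9](C)([O-:6])[CH2:2][CH:4](CC#N)CC#N>>C[N:9](C)[OH:6].N#CC[C:4](CC#N)=[CH2:2]` are these: H4-O6 forms, H4-C4 breaks and C2-N9 breaks.

The step drawn here, read from left to right, is a Cope elimination.

What is the reactant? It is one overall neutral molecule, an amine oxide with a positive formal charge on N9 and a negative formal charge on O6. N9 bears two methyl groups, O6 and the methylene carbon C2.

What stands at the other reacting carbon? C2 is joined to C4, and C4 bears H4 and two cyanomethyl arms. H4 is the one hydrogen on C4, and in the reactant it has no bond to O6.

Which changes belong to this step? As drawn, the transfer of H4 from C4 to O6 and the break of C2-N9 belong to the same step, and one molecule gives two.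

What is new in the products? In `C[N:9](C)[OH:6]`, a hydroxylamine, N9 is a neutral nitrogen and O6 is a hydroxyl oxygen with no formal charge. In `[CH2:2]=[C:4](CC#N)CC#N`, C4-C2 rises to a double bond, with C2 as a terminal methylene carbon.

Counted from the reactant at its lowest located minimum: electronic energies, gas phase, geometries from B3LYP-D3(BJ)/def2-SVP throughout.

+6.6 kcal/mol: by so much this step's barrier moves from B3LYP-D3(BJ)/def2-SVP, 18.7 kcal/mol, to ωB97M-V/def2-TZVP, 25.3 kcal/mol.

Computed alike, 81 steps of its class show a median move of +9.1 kcal/mol; eight of ten of those steps lie between +4.9 kcal/mol and +12.0 kcal/mol: this step lies inside that span.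

The barrier at ωB97M-V/def2-TZVP of a next step computed alike is estimated by its barrier at B3LYP-D3(BJ)/def2-SVP with the class's median added, give or take 4.2 kcal/mol: of the steps counted, eight of ten or more bear that out.

Left as they are, this step's two barriers are 6.6 kcal/mol apart; the sum with the median, 27.8 kcal/mol, is 2.5 kcal/mol off, within the allowance.

This step is not among the 81 steps counted.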